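`[H]/N=[C:6](\N)[C:8](=O)[CH3:7]`

The ring: at the transition state the reacting atoms form a ring of four atoms, namely C6, C8, C7 and H7. The reaction as drawn, for my own later use: `[H]/N=[C:6](\N)[C:8](=O)[CH3:7]>>O=[C:8]=[CH2:7].[H]/N=[CH:6]\N`. On the left, C8 is a carbonyl carbon, joined to its oxygen, to the methyl carbon C7 and to C6. C6 carries two nitrogens, one doubly bonded and one amino nitrogen. H7 is one of the three hydrogens on C7. On the right there are two molecules: `[CH2:7]=[C:8]=O`, in which C8 stands between the oxygen and C7 with double bonds to both, and `[H]/N=[CH:6]\N`, in which C6 keeps both nitrogens and now carries the former H7.

Reading the change off the two sides: C6-H7 forms, C7-H7 breaks, C6-C8 breaks, and C7-C8 rises to a double bond. So one bond forms and two break, and one molecule becomes two. The carbon-oxygen bond and both carbon-nitrogen bonds are drawn the same on both sides. By bond order is meant the Wiberg bond order in the IAO basis.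

Open points, to take along the path. How high does the path climb to reach the transition state? Where along the stretch of bond change does that transition state lie? At that spot, how do C7-H7 and C6-C8 stand against C6-H7? And does the path run in one stage or in several?

What follows is electronic energy at B3LYP-D3(BJ)/def2-SVP in the gas phase wherever nothing else is named, with each barrier counted from the minimum at the reactant end of the path.

To watch along the path: where H7 stands between C6 and C7, and how long C6-C8 is, with the bond order next to each distance. At 22% of the stretch of the path in which the bonds change the electronic energy at B3LYP-D3(BJ)/def2-SVP in the gas phase is 52.6 kcal/mol above the minimum at the reactant end of the path, with C6-H7 at 2.00 Å (bond order 0.02), C7-H7 at 1.26 Å (0.71), C6-C8 at 1.78 Å (0.75).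

The next look goes to the top of the climb, the transition state itself. The climb comes out as a barrier in electronic energy above the minimum at the reactant end of the path at B3LYP-D3(BJ)/def2-SVP in the gas phase that comes to 85.7 kcal/mol. Beside it stands a barrier in electronic energy above the minimum at the reactant end of the path at ωB97M-V/def2-TZVP//B3LYP-D3(BJ)/def2-SVP in the gas phase that comes to 88.2 kcal/mol. As for its place, the transition state comes at 43% of the stretch of the path in which the bonds change, and judged by how far the bond changes have come, the transition state is central. Now the three bonds at that spot, with C6-H7 as the yardstick. At the transition state, C7-H7 is further along than C6-H7, and C6-C8 is further along than C6-H7 at the transition state. For the shape of the whole profile, the path runs in one stage.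

Past the top I look at the same three bonds again, with the ring of four atoms in mind. At 73% of the stretch of the path in which the bonds change the electronic energy at B3LYP-D3(BJ)/def2-SVP in the gas phase is 65.9 kcal/mol above the minimum at the reactant end of the path, with C6-H7 at 1.12 Å (bond order 0.72), C7-H7 at 1.99 Å (0.02), C6-C8 at 2.10 Å (0.16). At 73% of that stretch the path is not yet at its end: the energy there lies 35.9 kcal/mol above the minimum at the product end of the path. The whole step carries a reaction energy in electronic energy between the minima at the two ends of the path at B3LYP-D3(BJ)/def2-SVP in the gas phase that comes to 30.0 kcal/mol.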